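Which bonds have to be made, and which have to change, in `C/[N:6]=[N+:9](\C)[N-:1]C(=O)C(F)(F)F.CO[C:5]#[C:2]C>>CO[C:5]1=[C:2](C)[N:6](C)[N:9](C)[N:1]1C(=O)C(F)(F)F`?

As drawn, from left to right, this step is a 1,3-dipolar cycloaddition of an azimine to an alkyne.

Two bonds form, N6-C2 and N1-C5. Neither exists on the left of the arrow: N6 and C2 belong to separate molecules, and so do N1 and C5. As drawn, no bond breaks outright. N6-N9, a double bond in the azimine, drops to a single bond. C2-C5, a triple bond in the alkyne, becomes a double bond. N1 and N9 are joined by a single line on both sides of the arrow.

Which atoms of the azimine take part? The azimine `C/[N:6]=[N+:9](\C)[N-:1]C(=O)C(F)(F)F` is an open chain of three nitrogens, in the order N6, N9, N1. The two ends of that chain, N6 and N1, receive the new bonds, and N9 stands in the middle and receives none. The chain carries formal charges: a positive one on N9 and a negative one on N1, while N6 has none.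

What do these nitrogens bear? N6 and N9 each carry a methyl group. N1 carries a trifluoroacetyl group: the carbonyl carbon is bonded directly to N1, and that carbon also bears the trifluoromethyl group.

And the alkyne? In `C[C:2]#[C:5]OC` the triple bond joins C5 and C2. C5 bears a methoxy group, attached through its oxygen, and C2 bears a methyl group. The labels fix which end meets which nitrogen: C2 goes to N6 and C5 goes to N1. The carbon with the methyl group thus meets the nitrogen with a methyl group, and the carbon with the methoxy group meets the nitrogen with the trifluoroacetyl group.

What stands on the right of the arrow? In the product `CO[C:5]1=[C:2](C)[N:6](C)[N:9](C)[N:1]1C(=O)C(F)(F)F`, the atoms C5, C2, N6, N9 and N1 lie in one ring, closed by the new bonds N6-C2 and N1-C5. C2-C5 is the double bond of that ring, with the methoxy group on C5 and the methyl group on C2. N6 and N9 keep their methyl groups, N1 keeps its trifluoroacetyl group, and the product is drawn with no formal charges.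

What joins the two sides? A single saddle point, where the reacting atoms form a ring of five atoms. A path was followed from it down to both ends. How far along that path does it lie?

At B3LYP-D3(BJ)/def2-SVP in the gas phase: electronic energies, counted from the complex of the two partners; a bond's progress is the share made of its change in Wiberg bond order between the path's two ends. The step has a barrier of 15.8 kcal/mol and a reaction energy of -52.0 kcal/mol. The saddle point in numbers: N6-C2 2.12 Å (bond order 0.35) and N1-C5 2.34 Å (bond order 0.22). There the two forming bonds have come 28% of their way on the mean; in its class, 158 steps computed alike, the median is 30% and eight of ten lie between 28% and 32%: this step lies at the lower edge of that span, within a point of its end. These steps split at their median reaction energy, -51.5 kcal/mol: the more downhill half has its saddle points at a median of 29%, the other half at 30%: within a point of each other: in this class the two halves do not part; this step is of the more downhill half. Beside two other classes computed alike, from the most downhill on, each with its median reaction energy and the median of how far the bonds have come at its saddle points: this step's own class, 158 steps: -51.5 kcal/mol, 30%; 53 steps of the kind a [2+2] cycloaddition of a ketene with an alkene to a cyclobutanone: -28.4 kcal/mol, 41%; 54 steps of the kind an ester pyrolysis (syn elimination of an acid from a carboxylic or carbonic ester): +9.6 kcal/mol, 53%. In this step's class the bonds have come within 2 points of the class's median in eight of ten or more of the steps: so much to allow for on a next step of the class.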